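The reactant `C[O:6][CH:2](C(N)[CH:4]=[C:1]=N)[OH:9]` carries on C2 a methoxy group through O6 and a hydroxyl group through O9, whose hydrogen is H9. One carbon, bearing an amino group, separates C2 from C4. C4 is doubly bonded to C1, and C1 is doubly bonded in turn to a terminal nitrogen. In the product `[H]/N=[C:1](\[O:6]C)[CH2:4]C(N)[CH:2]=[O:9]` the methoxy oxygen O6 sits on C1, the former H9 sits on C4, and C2 with O9 has become an aldehyde group. Reading the two structures against each other gives the list of changes. C4-H9 forms and C1-O6 forms. O9-H9 breaks and C2-O6 breaks. C2-O9 rises to a double bond, and C4-C1 drops to a single bond. The reacting atoms C1, C4, H9, O9, C2 and O6 close a ring of six atoms at the transition state, so that the hydrogen and the methoxy group travel in opposite directions around it.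

Three questions are open. Do the transfer of the hydrogen and the transfer of the methoxy group run side by side, or one after the other? Where on the path does the transition state lie? How high is the barrier?

Two conventions are needed for what comes next. For the bonds, by bond order is meant the Wiberg bond order in the IAO basis, by charge the IAO charge. For the energies, the level is B3LYP-D3(BJ)/def2-SVP in the gas phase and the energies are given in electronic energy, unless something else is named; a barrier is counted from the minimum at the reactant end of the path.

The place to begin is the start of the stretch, with attention to the distance of H9 from C4 and of O6 from C1, set against the two bonds that still hold these atoms to O9 and C2. In the optimised path, 2% into the stretch of the path in which the bonds change, the electronic energy at B3LYP-D3(BJ)/def2-SVP in the gas phase stands at 12.6 kcal/mol above the minimum at the reactant end of the path; C4-H9 is 1.99 Å long (bond order 0.06), C1-O6 is 2.34 Å long (0.07), O9-H9 is 0.98 Å long (0.79), C2-O6 is 1.44 Å long (0.89).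

The next thing to ask about is the sequence of the four changes. For the two bonds to the hydrogen, along the path O9-H9 and C4-H9 change together. Relative to the departure of the methoxy oxygen from C2, along the path O9-H9 changes before C2-O6. Relative to its arrival at C1, along the path C1-O6 lags behind C4-H9.

With the sequence settled, the position of the saddle point can be placed against it: the transition state comes at 31% of the stretch of the path in which the bonds change. By the computed bond orders, judged by how far the bond changes have come, the transition state is central. As to the profile, the path has a single stage.

The height of this saddle point is the third question. The path itself has a barrier in electronic energy above the minimum at the reactant end of the path at B3LYP-D3(BJ)/def2-SVP in the gas phase that comes to 42.8 kcal/mol. A single-point energy on the same geometries yields a barrier in electronic energy above the minimum at the reactant end of the path at ωB97M-V/def2-TZVP//B3LYP-D3(BJ)/def2-SVP in the gas phase that comes to 47.6 kcal/mol.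

What remains is the product end, where the quantities to look at are the same four bonds, now with the former H9 attached to C4 and O6 attached to C1, and the energy relative to the starting minimum. There, 100% into the stretch of the path in which the bonds change, the electronic energy at B3LYP-D3(BJ)/def2-SVP in the gas phase stands at 8.0 kcal/mol below the minimum at the reactant end of the path; C4-H9 is 1.10 Å long (bond order 0.91), C1-O6 is 1.43 Å long (0.94), O9-H9 is 2.35 Å long (0.01), C2-O6 is 2.15 Å long (0.11).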